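Student: How close can somebody come to the transition state of this step, `N#C[C:5]1=[C:2](C#N)[C@H:11]2[CH2:10][CH2:1][C@@H:8]1[CH:7]=[C:4]2c1ccc(Br)cc1>>N#C[c:5]1[c:2](C#N)[cH:11][c:4](-c2ccc(Br)cc2)[cH:7][cH:8]1.[CH2:10]=[CH2:1]`, with only the drawing to go on?

Tutor: Let us begin with what the forecaster could see and what it could not. It saw the structures, the bonds that change, the level and the medium. It saw no number of the calculation. So read the drawing first, as it did. On the left, the atoms C5, C2, C11, C4, C7 and C8 form a ring. C5 and C2 share a double bond, and each carries a cyano group. C7 and C4 share the other double bond, and C4 carries the bromophenyl group. C11 and C8 are the bridgeheads, and the saturated bridge of C10 and C1 ties them to each other. On the right, the ring has become the arene `N#C[c:5]1[cH:8][cH:7][c:4](-c2ccc(Br)cc2)[cH:11][c:2]1C#N`, which keeps both cyano groups and the bromophenyl group, and C10 and C1 have left as ethylene, `[CH2:10]=[CH2:1]`. The bonds that break are C11-C10 and C8-C1.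

The step drawn here, read from left to right, is a retro-Diels-Alder loss of an alkene from a bicyclooctadiene to an arene.

Now to what the forecaster made of this. Two carbon-carbon single bonds would have to loosen at once. The forecaster reasoned that this would make the step demanding, and that the arene taking shape should lower the cost. It reasoned that the cyano groups on C2 and C5 and the aryl group on C4 should trim the barrier further by spreading the developing pi density. The forecaster concluded with a single figure for the free energy barrier.

The forecaster pictured an uneven transition state. It reasoned that C11 should bear partial bond breaking better than C8, since C11 had the aryl-bearing C4 and the cyano-bearing C2 as neighbours, but this premise is probably mistaken: the cyano groups serve both bridgeheads alike, and the aryl group is placed to help C8, through the C7-C4 double bond. The forecaster expected C11-C10 to stand longer than C8-C1 at the transition state, and it guessed a length for each. The forecaster assumed that a strongly exergonic step should reach its transition state early.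

Now the calculation, one question at a time. The level is PBE0-D3(BJ)/def2-TZVP//B3LYP-D3(BJ)/def2-SVP in the gas phase and the energies are given in free energy (low modes after Grimme, 1 M), unless something else is named; a barrier is counted from the reactant at its lowest located minimum. For the balance of the whole step the calculation has a reaction energy in free energy (low modes after Grimme, 1 M) between the separate, relaxed molecules of the two sides at PBE0-D3(BJ)/def2-TZVP//B3LYP-D3(BJ)/def2-SVP in the gas phase that comes to -4.9 kcal/mol. The climb to the transition state comes out as a barrier of 31.8 kcal/mol in free energy (low modes after Grimme, 1 M) above the reactant at its lowest located minimum at PBE0-D3(BJ)/def2-TZVP//B3LYP-D3(BJ)/def2-SVP in the gas phase. The blind forecast of 35.0 kcal/mol for the barrier in free energy (low modes after Grimme, 1 M) above the reactant at its lowest located minimum at PBE0-D3(BJ)/def2-TZVP//B3LYP-D3(BJ)/def2-SVP in the gas phase was 3.2 kcal/mol too high.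

Next comes the geometry, one breaking bond at a time. The path opens with C11-C10 measuring 1.57 Å at the reactant end of the path. The optimised structure of the transition state has C11-C10 measuring 2.10 Å at the transition state. The forecast of 2.30 Å for C11-C10 was 0.20 Å too long. The other breaking bond begins with C8-C1 measuring 1.57 Å at the reactant end of the path. In the computed transition state we find C8-C1 measuring 2.13 Å at the transition state. The forecast of 2.20 Å for C8-C1 was 0.07 Å too long, which counts as a hit.

That leaves the question of where on the path the saddle point lies, and for this we need a measure of the bonds themselves. By bond order is meant the Wiberg bond order in the IAO basis, by charge the IAO charge, at B3LYP-D3(BJ)/def2-SVP. The bond order of C11-C10 at the transition state, 0.47, and that of C8-C1, 0.44, are about the same. C11-C10 has made 51% of its change in bond order at the transition state, and C8-C1 has made 54% of its change in bond order. On average the two breaking bonds stand at 52% of their change in bond order. The two ring bonds drawn double on the left show a bond order of 1.46 for C2-C5 and a bond order of 1.59 for C7-C4. Around C11 the ring bonds show a bond order of 1.18 for C11-C2 and a bond order of 1.17 for C11-C4. Around C8 they show a bond order of 1.18 for C5-C8 and a bond order of 1.23 for C8-C7. Between the two leaving carbons stands a bond order of 1.44 for C1-C10. Along the path the bonds change in one stage, and along the path C8-C1 and C11-C10 change together. The blind forecast that the transition state would be early does not hold: the saddle point is central.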